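`Brc1ccc(C[C:9]#[CH:7])cc1.C1CO[BH:3]O1`

Notes on this step. Bonds to track: C7-B3 has to form, C9-H3 has to form, and B3-H3 has to break, with H3 passing from boron to carbon. Drawn out, the reaction is `Brc1ccc(C[C:9]#[CH:7])cc1.C1CO[BH:3]O1>>Brc1ccc(C/[CH:9]=[CH:7]/[B:3]2OCCO2)cc1`. As drawn, from left to right, this step is a hydroboration of an alkyne by a free monomeric borane, boron and hydrogen adding to one side over four centres.

Reading the left side: in the alkyne, C7 is the terminal carbon, still carrying its own hydrogen, and C9 is the inner carbon, bonded to the methylene group that links it to the bromine-bearing ring. In the borane, B3 is bonded to two oxygens and to H3. The ring of the borane has five members, two of them oxygens. On the right side, B3 is bonded to C7, the former H3 is bonded to C9, and both oxygens stay on boron. C7-C9 is drawn triple on the left and double on the right. The bromine, the ring that carries it and the methylene group are drawn alike on both sides. C7 and C9 are neighbours, so B3 and H3 end up on neighbouring carbons.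

Things to pin down: how high the path climbs, where the transition state lies along it, and how the changing bonds stand there.

The setting, unless another is named: electronic energy, B3LYP-D3(BJ)/def2-SVP, the gas phase, with a barrier measured from the complex of the two partners. Bond orders are Wiberg bond orders in the IAO basis. The path has a single stage.

Begin with the atoms C7, B3, C9 and H3: at 2% of the stretch of the path in which the bonds change, the electronic energy at B3LYP-D3(BJ)/def2-SVP in the gas phase is 17.3 kcal/mol above the complex of the two partners, with C7-B3 at 2.32 Å (bond order 0.14), C9-H3 at 2.35 Å (0.00), B3-H3 at 1.20 Å (0.93).

Where does the transition state lie? 43% of the stretch of the path in which the bonds change lies before the transition state.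

How high is it? The calculation gives a barrier of 36.7 kcal/mol at B3LYP-D3(BJ)/def2-SVP in the gas phase, in electronic energy, above the complex of the two partners. Beside it stands a barrier of 36.6 kcal/mol at ωB97M-V/def2-TZVP//B3LYP-D3(BJ)/def2-SVP in the gas phase, in electronic energy, above the complex of the two partners.

What do C7, C9, B3 and H3 look like at that saddle point? At 43% of the stretch of the path in which the bonds change, the electronic energy at B3LYP-D3(BJ)/def2-SVP in the gas phase is 36.7 kcal/mol above the complex of the two partners, with C7-B3 at 1.74 Å (bond order 0.56), C9-H3 at 1.71 Å (0.16), B3-H3 at 1.27 Å (0.66).

Is this transition state early or late? At the transition state the three forming and breaking bonds stand, on average, at 34% of their change in bond order; under 40% counts as early and over 60% as late, so it is early; the per cent of the stretch measures something else, the place on the way. Now C7-B3 against the other two bonds: C7-B3 is further along than C9-H3 at the transition state, and C7-B3 is further along than B3-H3 at the transition state.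

Past the saddle point, the atoms to look at are C9, H3 and B3: at 97% of the stretch of the path in which the bonds change, the electronic energy at B3LYP-D3(BJ)/def2-SVP in the gas phase is 11.1 kcal/mol below the complex of the two partners, with C7-B3 at 1.53 Å (bond order 0.96), C9-H3 at 1.11 Å (0.88), B3-H3 at 1.96 Å (0.04).

From the point at 97% of that stretch the energy has 35.8 kcal/mol yet to fall to the minimum at the product end of the path. The step has a reaction energy of -46.9 kcal/mol at B3LYP-D3(BJ)/def2-SVP in the gas phase, in electronic energy, between the minima at the two ends of the path.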